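The ethyl member: `CC/[C:6]([CH:7]=[CH2:2])=[CH:10]/[CH:1]=[CH:3]\[CH3:11]>>CC[C:6](=[CH:7]/[CH3:2])/[CH:10]=[CH:1]\[CH:3]=[CH2:11]`

The trifluoromethyl member: `FC(F)(F)/[C:6]([CH:7]=[CH2:2])=[CH:10]/[CH:1]=[CH:3]\[CH3:11]>>FC(F)(F)[C:6](=[CH:7]/[CH3:2])/[CH:10]=[CH:1]\[CH:3]=[CH2:11]`

Read from left to right, both reactions drawn here are of one class: each is a [1,7]-sigmatropic hydrogen shift.

What stays the same in the ethyl member and the trifluoromethyl member is the reacting chain. Each molecule is an open-chain triene with seven carbons in a row, in the order C2, C7, C6, C10, C1, C3, C11. C2 is a methylene end and C11 is a methyl end. In both reactions H11 moves along from one end of the chain to the other: H11-C11 breaks and H11-C2 forms. Along the chain, C7-C2 drops to a single bond, C10-C6 drops to a single bond and C3-C1 drops to a single bond. C6-C7 rises to a double bond, C1-C10 rises to a double bond and C11-C3 rises to a double bond. The one change between the members is the group on C6: an ethyl group in the ethyl member, a trifluoromethyl group in the trifluoromethyl member. C6 is neither of the two carbons that trade H11, and it is next to neither of them: C7 stands between C6 and C2, and C10, C1 and C3 stand between C6 and C11. Each product is again an open-chain triene, with a methyl end at C2, a methylene end at C11, and its group still on C6.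

The numbers compared are electronic energies in the gas phase; either member's barrier starts from the reactant at its lowest located minimum; two barriers that lie 1.0 kcal/mol or less apart count as too close to call; both levels are asked on one set of geometries, optimised at B3LYP-D3(BJ)/def2-SVP. At B3LYP-D3(BJ)/def2-SVP the calculation gives 22.9 kcal/mol for the ethyl member and 22.2 kcal/mol for the trifluoromethyl member; the gap, 0.7 kcal/mol, is too close to call. The ethyl member's barrier stands at 24.9 kcal/mol and the trifluoromethyl member's at 23.8 kcal/mol at B3LYP-D3(BJ)/def2-TZVP; the gap is 1.1 kcal/mol, and the lower barrier is the trifluoromethyl member's. The barriers move by +2.0 kcal/mol for the ethyl member and by +1.6 kcal/mol for the trifluoromethyl member between B3LYP-D3(BJ)/def2-SVP and B3LYP-D3(BJ)/def2-TZVP; taken as the trifluoromethyl member's barrier less the ethyl member's, the gap is -0.7 kcal/mol at B3LYP-D3(BJ)/def2-SVP and -1.1 kcal/mol at B3LYP-D3(BJ)/def2-TZVP, a move of 0.4 kcal/mol. Over 164 counted pairs, made of 66 reactions of this class, by size, the median move is 2.1 kcal/mol for a barrier and 0.2 kcal/mol for a gap, and eight gaps of ten move by 0.4 kcal/mol or less; of the 102 pairs whose gap is called at B3LYP-D3(BJ)/def2-SVP, the order is kept at B3LYP-D3(BJ)/def2-TZVP by 89, turned round by none and too close to call for 13; this pair is one of those counted. Should a further pair of this class come up, the gap at B3LYP-D3(BJ)/def2-SVP carries over to B3LYP-D3(BJ)/def2-TZVP as it is, within 0.4 kcal/mol in eight cases of ten; against a gap's 0.2 kcal/mol, a barrier's own median move is 2.1 kcal/mol: twice as much or more; these numbers leave aside how near either level comes to the truth. Here the gap moves by 0.4 kcal/mol and so lies within the 0.4 kcal/mol that eight of ten keep; the order of the two is too close to call at B3LYP-D3(BJ)/def2-SVP and called at B3LYP-D3(BJ)/def2-TZVP, with the trifluoromethyl member the lower.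

How often such an estimate holds was counted on some computed cases of the class; for further cases it may hold less often.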